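Notes to self, starting from the drawing: `c1cc([C:5](/[CH:2]=[CH:4]/COC[CH:8]=[CH2:6])=[CH2:9])ccn1>>c1cc([C:5]2=[CH:2][C@H:4]3COC[C@H:8]3[CH2:6][CH2:9]2)ccn1`. C5 carries the pyridine ring, joined through the ring carbon opposite the nitrogen. C9 is a bare methylene end, double-bonded to C5. C2 sits between C5 and C4 with one hydrogen, and C2 is double-bonded to C4. A tether of a methylene group, the ether oxygen and a second methylene group links C4 to C8. C8 is double-bonded to the terminal methylene C6. Two bonds form, C4-C8 and C9-C6. C2-C5 rises to a double bond. C4-C2, C5-C9 and C8-C6 each drop to a single bond. The product holds a six-membered carbon ring fused to a five-membered ring containing the oxygen. The transition state here is the cis one.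

The step drawn here, read from left to right, is an intramolecular Diels-Alder reaction.

The forecaster reasoned that the terminal alkene is an unactivated partner, so no strong electronic matching should lower the cost. It thought the pyridine ring would slightly raise the reactivity of the conjugated unit. The short tether should add some cost at the transition state. The forecaster judged that a cis junction of a five- and a six-membered ring should be the natural one. The forecaster concluded that the barrier should be typical of an unactivated alkene on such a tether.

Turning two pi bonds into two single bonds while closing two rings should be strongly exothermic. The forecaster expected the fused bicycle and the lost conjugation to take some of that back. The new double bond should stay conjugated with the pyridine ring and recover part of it.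

Now the height of the climb. Unless something else is named, an energy here is an electronic energy at ωB97M-V/def2-TZVP on geometries from B3LYP-D3(BJ)/def2-SVP in the gas phase, and a barrier is counted from the reactant at its lowest located minimum. For this saddle point the calculation gives a barrier in electronic energy above the reactant at its lowest located minimum at ωB97M-V/def2-TZVP//B3LYP-D3(BJ)/def2-SVP in the gas phase that comes to 23.5 kcal/mol.

The blind forecast of 26.0 kcal/mol for the barrier in electronic energy above the reactant at its lowest located minimum at ωB97M-V/def2-TZVP//B3LYP-D3(BJ)/def2-SVP in the gas phase lies 2.5 kcal/mol over the calculated value.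

Next, the same structures at other levels. The barrier in electronic energy above the reactant at its lowest located minimum in the gas phase, always with the saddle point and the minima on both sides as optimised at B3LYP-D3(BJ)/def2-SVP, comes to 18.5 kcal/mol at B3LYP-D3(BJ)/def2-SVP, 20.7 kcal/mol at M06-2X/6-31G(d), 16.4 kcal/mol at PBE0-D3(BJ)/def2-SVP, 17.3 kcal/mol at PBE0-D3(BJ)/def2-TZVP and 23.5 kcal/mol at ωB97M-V/def2-TZVP.

Now the shifts, one functional and basis at a time. In electronic energy in the gas phase, the change from B3LYP-D3(BJ)/def2-SVP to M06-2X/6-31G(d)//B3LYP-D3(BJ)/def2-SVP raises the barrier, counted from the reactant at its lowest located minimum, by 2.2 kcal/mol. In electronic energy in the gas phase, the change from B3LYP-D3(BJ)/def2-SVP to PBE0-D3(BJ)/def2-SVP//B3LYP-D3(BJ)/def2-SVP lowers the barrier, counted from the reactant at its lowest located minimum, by 2.1 kcal/mol. In electronic energy in the gas phase, the change from B3LYP-D3(BJ)/def2-SVP to PBE0-D3(BJ)/def2-TZVP//B3LYP-D3(BJ)/def2-SVP lowers the barrier, counted from the reactant at its lowest located minimum, by 1.2 kcal/mol.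

Where does the step lead? The step has a reaction energy of -43.5 kcal/mol in electronic energy between the minima at the two ends of the path at ωB97M-V/def2-TZVP//B3LYP-D3(BJ)/def2-SVP in the gas phase. It also has a reaction energy of -41.1 kcal/mol in electronic energy between the minima at the two ends of the path at B3LYP-D3(BJ)/def2-SVP in the gas phase. The calculation adds a reaction energy of -41.9 kcal/mol in electronic energy between the separate, relaxed molecules of the two sides at ωB97M-V/def2-TZVP//B3LYP-D3(BJ)/def2-SVP in the gas phase. The blind forecast of -38.0 kcal/mol for the reaction energy in electronic energy between the separate, relaxed molecules of the two sides at ωB97M-V/def2-TZVP//B3LYP-D3(BJ)/def2-SVP in the gas phase lies 3.9 kcal/mol over the calculated value.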